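The bonds to be made and broken in `[H]/N=C(\C)[C:2]1=[CH:9][CH2:1]/[C:4]1=N/[H]>>[H]/N=C(\C)[C:2]([CH:9]=[CH2:1])=[C:4]=N` all lie in the ring of C1, C2, C9 and C4. A class means here the same pattern of bonds that form, break or change their order, between the same elements; its members are steps of two public data sets, computed anew. The reactant is a cyclobutene: these four carbons make a ring with a double bond between C2 and C9 and single bonds along the remaining three sides. C2 carries an iminoethyl group outside the ring, a carbon that bears a methyl group and a doubly bonded nitrogen with its hydrogen. C9 bears one hydrogen. C1 is the methylene carbon of the ring and bears two hydrogens. C4 bears no hydrogen; outside the ring it is doubly bonded to a nitrogen that carries one hydrogen, so C4 is an imine carbon and the molecule holds two imine groups, one on the ring and one on its side chain.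

One bond breaks: C1-C4, the single bond between the methylene carbon and the imine carbon of the ring. C1-C9 rises to a double bond. C2-C9 drops to a single bond. C4-C2 rises to a double bond. No pair of atoms that is unbonded in the reactant becomes bonded, and the chain C1, C9, C2, C4 stays in one piece with its two ends parted. The bonds of the two nitrogens and of the methyl group stand on no list of change. At the saddle point the reacting atoms form a ring of four atoms.

The product is open-chained: C9 and C1 are now a vinyl group on C2, and C2, C4 and the nitrogen on C4 make a ketenimine unit.

Counted from the minimum at the reactant end of the path: electronic energies, gas phase, geometries from B3LYP-D3(BJ)/def2-SVP throughout. The barrier of this step: 36.1 kcal/mol at M06-2X/def2-TZVP; 37.0 kcal/mol at ωB97M-V/def2-TZVP; the move, +0.9 kcal/mol. Eight of ten of the 40 steps of its class computed alike show a move between 0.0 kcal/mol and +1.0 kcal/mol, with a median of +0.7 kcal/mol: this step lies inside that span. In eight of ten or more of these steps the class's median, added to the barrier at M06-2X/def2-TZVP, gave the barrier at ωB97M-V/def2-TZVP to within 0.7 kcal/mol: on a next step of the class computed alike allow for that much. For this step too the sum came within the allowance: 36.8 kcal/mol, 0.2 kcal/mol from its barrier at ωB97M-V/def2-TZVP; with nothing added the two barriers lie 0.9 kcal/mol apart; this step is itself among the 40 steps counted.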